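What does each molecule bring to this step, and which bonds differ between the two sides?

Here is the step as drawn: `CC[C:3]#[N+:5][CH2-:4].CCOC(=O)[C:9]#[CH:8]>>CCOC(=O)[C:9]1=[CH:8][C:3](CC)=[N:5][CH2:4]1`. The step drawn here, read from left to right, is a 1,3-dipolar cycloaddition of a nitrile ylide to an alkyne.

Start with the ylide, `CC[C:3]#[N+:5][CH2-:4]`. C3 carries an ethyl group and no hydrogen, and a triple bond joins it to N5. N5 bears the formal positive charge. C4 is a methylene end with two hydrogens, and it bears the formal negative charge. Now the alkyne, `CCOC(=O)[C:9]#[CH:8]`, whose triple bond joins C8 and C9. C8 is the terminal carbon and carries one hydrogen, while C9 carries the ester group through its carbonyl carbon.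

On the other side stands `CCOC(=O)[C:9]1=[CH:8][C:3](CC)=[N:5][CH2:4]1`, one molecule with a five-membered ring and no formal charges. Two bonds are new there. C3-C8 forms between the ethyl-bearing carbon and the terminal alkyne carbon. C4-C9 forms between the methylene end and the ester-bearing carbon. Both triple bonds are gone from the drawing: C8-C9 drops to a double bond, and C3 and N5 are now joined by a double bond.

Each reaction energy is the difference between the separate, relaxed molecules of the two sides: what the product side has, less what the reactant side has; throughout this class two molecules become one; the geometries, the harmonic frequencies and the energies all come from one level, B3LYP-D3(BJ)/def2-SVP in the gas phase. A correction of +5.6 kcal/mol leads from this step's reaction energy of -100.8 kcal/mol in electronic energy to -95.2 kcal/mol with zero-point energy. The correction is a change in zero-point energy, the energy that every vibration keeps even at absolute zero: two molecules end as one, so free motion has turned into further vibrations, and the product side holds more zero-point energy. Whatever the class, over 22,029 computed steps in which two molecules become one, the largest with 28 non-hydrogen atoms, the corrections have their median at +4.5 kcal/mol; +3.4 kcal/mol to +5.6 kcal/mol holds four in five; for a step whose class is not counted, that gives: electronic reaction energy plus 4.5 kcal/mol, margin 1.1 kcal/mol. That count is mostly of cycloadditions, though, and a whole class of any kind can lie outside its margin. In this class by itself 296 steps are counted: a median correction of +5.7 kcal/mol, with four in five from +5.4 kcal/mol to +6.4 kcal/mol; the step told here stands inside that range. To estimate the reaction energy with zero-point energy of a further step of this class, add 5.7 kcal/mol to its electronic reaction energy and allow 0.7 kcal/mol (how far that range reaches from its median); such a margin covers the correction alone and says nothing of how accurate either reaction energy is. On this step, by the count of molecules alone, -100.8 kcal/mol plus 4.5 kcal/mol gives -96.3 kcal/mol, 1.1 kcal/mol from the computed -95.2 kcal/mol: inside the count's margin of 1.1 kcal/mol. The class's rule yields -100.8 kcal/mol plus 5.7 kcal/mol, that is -95.1 kcal/mol, and leaves 0.1 kcal/mol to the computed -95.2 kcal/mol: inside the class's margin of 0.7 kcal/mol; on this step the class's rule is the closer of the two.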